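The forecaster's first thought on seeing the structures was that the substituents would make this a demanding reaction. The step as drawn is `N#CC[N:5]=[N+:2]=[N-:8].COC(=O)[CH:4]=[C:1](C)C>>COC(=O)[C@@H:4]1[N:8]=[N:2][N:5](CC#N)[C:1]1(C)C`. The step drawn here, read from left to right, is a 1,3-dipolar cycloaddition of an azide to an alkene. Partner A is `N#CC[N:5]=[N+:2]=[N-:8]`, which bears N2, N5 and N8, and partner B is `COC(=O)[CH:4]=[C:1](C)C`, which bears C1 and C4.

Two bonds form, N5-C1 and N8-C4, and they close a five-membered ring built from N5, N2, N8, C4 and C1. N5 carries the cyanomethyl arm. C1 carries two methyl groups, and C4 carries the ester group and one hydrogen. In the drawing, N5-N2 drops to a single bond and C1-C4 drops to a single bond.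

The forecaster reasoned that the two methyl groups on C1 would resist the approach of N5. The forecaster argued that the cyanomethyl arm on N5 would draw density from the azide and weaken it as a donor. The forecaster assumed that the ester on C4 would accept electron density. It judged that the dimethyl carbon C1 would be a weak electrophile. The forecaster concluded that the weak electronic match and the cost of reaching C1 would push the barrier up. The forecaster expected N8-C4 to be the more advanced of the two forming bonds. It mistook N8 for the better nucleophilic end, which in an azide is the substituted nitrogen, here N5, and it reasoned that C4 would be the more open carbon. It thought that N5-C1 would have to form between two encumbered centres and would lag. The forecaster reasoned that a step of this cost would have a central transition state. The forecaster pictured both forming bonds as neither very long nor nearly formed at that point.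

The calculation now takes the same questions in turn, beginning with the saddle point itself. This structure has a single imaginary frequency of 362i cm-1, and the path runs in one stage. The bond from N5 to the carbon with the two methyl groups is the one to measure next. The optimised structure has an N5-C1 distance of 2.13 Å at the transition state; the forecast of 2.32 Å for N5-C1 was 0.19 Å too long. The bond from N8 to the carbon with the ester group stands opposite it in the ring. Here the saddle point shows an N8-C4 distance of 2.18 Å; the forecast of 2.14 Å for N8-C4 was 0.04 Å too short, which counts as a hit. N5-C1 at the transition state, 2.13 Å, is shorter than N8-C4, 2.18 Å. In the product ring, the two new bonds stand at an N5-C1 distance of 1.48 Å at the product end of the path and an N8-C4 distance of 1.48 Å.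

By bond order is meant the Wiberg bond order in the IAO basis, by charge the IAO charge, at B3LYP-D3(BJ)/def2-SVP. Measured this way, the next question is how far each bond has come. The forming bonds carry an N5-C1 bond order of 0.32 at the transition state and an N8-C4 bond order of 0.34. Within partner A the same structure has an N5-N2 bond order of 1.39 and an N2-N8 bond order of 2.11, and within partner B it has a C1-C4 bond order of 1.42. Of the stretching of the two forming bonds in the imaginary mode, N8-C4 makes up 58%. Along the path N8-C4 and N5-C1 change together. The two forming bonds have made 34% of their change in bond order on average at the transition state; the blind forecast that the transition state would be central does not hold: the saddle point is early.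

The orbitals of the separated partners come next. Partner B has the HOMO of partner B at -7.1 eV at B3LYP-D3(BJ)/def2-SVP, and partner A has the LUMO of partner A at -1.6 eV at B3LYP-D3(BJ)/def2-SVP. The gap from the HOMO of partner B to the LUMO of partner A at B3LYP-D3(BJ)/def2-SVP, 5.6 eV, is smaller than the gap from the HOMO of partner A to the LUMO of partner B at B3LYP-D3(BJ)/def2-SVP, 6.8 eV. Turning to the charge that passes between the two molecules, partner A has taken up 0.07 e of charge at the transition state, and partner B has given up 0.07 e of charge at the transition state. The atoms of the bond to the ester-bearing carbon show the same quantity in detail. At the nitrogen, the path starts from N8 with a charge of -0.15 e at the reactant end of the path and arrives at N8 with a charge of -0.13 e at the transition state. For the carbon it meets, the path starts from C4 with a charge of -0.24 e at the reactant end of the path and arrives at C4 with a charge of -0.22 e at the transition state.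

What remains is the energy of the step. What follows is electronic energy with zero-point energy at M06-2X/def2-TZVP on geometries from B3LYP-D3(BJ)/def2-SVP in the gas phase wherever nothing else is named, with each barrier counted from the separated molecules. The barrier can be split into the price of bending each partner into its saddle-point shape and the contact between the bent partners. The electronic distortion energy of partner A at B3LYP-D3(BJ)/def2-SVP in the gas phase, 21.0 kcal/mol, is larger than that of partner B, 9.3 kcal/mol. The 21.0 kcal/mol of electronic energy to distort partner A, the 9.3 kcal/mol of electronic energy to distort partner B and the electronic interaction energy of -18.0 kcal/mol between them add up to the barrier of 12.3 kcal/mol in electronic energy above the separated molecules at B3LYP-D3(BJ)/def2-SVP in the gas phase. Across the whole step, from the separate molecules to the closed ring, the calculation has a reaction energy in electronic energy with zero-point energy between the separate, relaxed molecules of the two sides at M06-2X/def2-TZVP//B3LYP-D3(BJ)/def2-SVP in the gas phase that comes to -21.0 kcal/mol. For the climb itself, the calculation gives a barrier of 22.1 kcal/mol in electronic energy with zero-point energy above the separated molecules at M06-2X/def2-TZVP//B3LYP-D3(BJ)/def2-SVP in the gas phase. The blind forecast of 27.0 kcal/mol for the barrier in electronic energy with zero-point energy above the separated molecules at M06-2X/def2-TZVP//B3LYP-D3(BJ)/def2-SVP in the gas phase was 4.9 kcal/mol too high.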